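Here is the step, and I take it as drawn: `C[C@@:9]1([CH:8]=O)[CH:5]=[CH:4][CH:1]=[C:3]1c1ccoc1>>C[C:9]1=[CH:5][CH:4]=[CH:1][C@:3]1(c1ccoc1)[CH:8]=O`. The forecaster pictured C8 bridging C9 and C3 above the ring at the saddle point. It expected both partial bonds to be long.

Now I read the drawing for myself. The ring has five members. C9 is bonded to C5 and to C3. C3 is bonded to C1, C1 to C4, and C4 to C5, and that closes the ring. On the left, C9 is the saturated ring carbon. It carries a methyl group and the formyl group, whose carbon is C8. C3 carries the furyl group. On the right, the saturated ring carbon is C3. It now carries both the furyl group and the formyl group, and C9 keeps its methyl group. The formyl group has moved to the neighbouring ring carbon.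

The step drawn here, read from left to right, is a [1,5]-sigmatropic shift of an acyl group around a cyclopentadiene ring.

I write down what must change. C8-C9 breaks and C8-C3 forms. C9-C5 rises to a double bond, and so does C1-C4. C3-C1 drops to a single bond, and so does C4-C5. The furan ring stays untouched in the drawing.

The forecaster reasoned that a formyl group would be a very mobile migrating group. It reasoned that the carbonyl carbon would offer a low-lying empty orbital to the diene in the bridged geometry. The forecaster concluded that the barrier should be far lower than for a migrating methyl group. The forecaster argued that the product would lose the conjugation between furyl group and diene. It reasoned that C3 would also become a quaternary center. The product should therefore be a little less stable than the reactant. The forecaster concluded that the transition state would be late. It expected the forming C8-C3 bond to be a bit shorter than the breaking C8-C9 bond.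

I leave the drawing there and turn to the calculation. I need a height, and I fix the convention for it. Barriers are counted from the reactant at its lowest located minimum; unless something else is named they are given in electronic energy, in the gas phase, at M06-2X/def2-TZVP//B3LYP-D3(BJ)/def2-SVP.

In the calculation, the barrier in electronic energy above the reactant at its lowest located minimum in the gas phase, always with the saddle point and the minima on both sides as optimised at B3LYP-D3(BJ)/def2-SVP, comes to 17.1 kcal/mol at B3LYP-D3(BJ)/def2-SVP, 17.1 kcal/mol at B3LYP/6-31G(d), 15.9 kcal/mol at M06-2X/6-311+G(d,p), 17.6 kcal/mol at ωB97X-D/6-311+G(d,p) and 15.7 kcal/mol at M06-2X/def2-TZVP. The blind forecast of 22.0 kcal/mol for the barrier in electronic energy above the reactant at its lowest located minimum at M06-2X/def2-TZVP//B3LYP-D3(BJ)/def2-SVP in the gas phase came out 6.3 kcal/mol too high.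

What does a surrounding medium do? With acetonitrile, going from the gas phase to the SMD (solvation model based on density) continuum model of acetonitrile at B3LYP-D3(BJ)/def2-SVP, in electronic energy, moves the barrier, counted from the reactant at its lowest located minimum, by 0.5 kcal/mol, which counts as about the same. With toluene, going from the gas phase to the SMD (solvation model based on density) continuum model of toluene at B3LYP-D3(BJ)/def2-SVP, in electronic energy, moves the barrier, counted from the reactant at its lowest located minimum, by 0.3 kcal/mol, which counts as about the same.

On to the two bonds at C8. I begin with the one that must go. The calculation places C8-C9 at 1.54 Å at the reactant end of the path. The optimised saddle point has C8-C9 at 1.93 Å at the transition state. The forecast of 2.12 Å for C8-C9 came out 0.19 Å too long.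

Now the bond that must form. The computed path gives C8-C3 at 1.54 Å at the product end of the path. The same saddle point has C8-C3 at 1.89 Å at the transition state. The forecast of 2.05 Å for C8-C3 came out 0.16 Å too long.

I look at the ring next, then come back to C8. Charges are IAO charges and bond orders are Wiberg bond orders in the IAO basis, at B3LYP-D3(BJ)/def2-SVP.

For the two ring bonds bound for double character, the computed structure has C9-C5 with a bond order of 1.32 at the transition state and C1-C4 with a bond order of 1.47. For the two bound for single character, it has C3-C1 with a bond order of 1.25 and C4-C5 with a bond order of 1.40.

Back at C8, the saddle point shows C8-C3 with a bond order of 0.43 and C8-C9 with a bond order of 0.40.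

How far has each of these two come? C8-C3 stands at 46% of its change in bond order. C8-C9 stands at 60% of its change in bond order. Along the path the bonds change in one stage. The computed path carries a synchronicity of 0.86 at the transition state. The two forming and breaking bonds have made 53% of their change in bond order on average at the transition state.

Where, then, does the saddle point lie on the path? The blind forecast that the transition state would be late does not hold: the saddle point is central.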